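The ring `O=c1[cH:4][cH:9][cH:5][c:2](C(F)(F)F)o1` carries a trifluoromethyl group on C2, the carbon bonded to the ring oxygen, and a hydrogen on C4, the carbon bonded to the carbonyl carbon. Between these two carbons the ring runs along two paths: through C5 and C9, each with one hydrogen, and through the ring oxygen and the carbonyl carbon. The alkyne `[CH:3]#[C:7]SC` offers C3, which bears a hydrogen, and C7, which bears the sulfur of the methylthio group. Drawn as a reaction, the trifluoromethyl member is `O=c1o[c:2](C(F)(F)F)[cH:5][cH:9][cH:4]1.CS[C:7]#[CH:3]>>CS[C:7]1=[CH:3][C@@:2]2(C(F)(F)F)OC(=O)[C@@H:4]1[CH:9]=[CH:5]2`. Two bonds form, C2-C3 and C4-C7. C5-C2 drops to a single bond, C4-C9 drops to a single bond, and C9-C5 rises to a double bond. C7-C3, a triple bond in the alkyne, is a double bond in the product `CS[C:7]1=[CH:3][C@:2]2(C(F)(F)F)[CH:5]=[CH:9][C@H:4]1C(=O)O2`. The new carbocycle runs through C2, C3, C7, C4, C9 and C5, and the ring oxygen and the carbonyl carbon remain as a lactone bridge between C2 and C4. C2 ends with four single bonds: to the ring oxygen, to C5, to C3 and to the group.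

All four members share this bond change and the same alkyne. They differ in one place, the group on C2, which stands directly on a reacting atom. The other three rings are `O=c1[cH:4][cH:9][cH:5][c:2](-c2ccccc2)o1` with a phenyl group, `CO[c:2]1[cH:5][cH:9][cH:4]c(=O)[o:8]1` with a methoxy group and `C[c:2]1[cH:5][cH:9][cH:4]c(=O)o1` with a methyl group. Nothing differs at C4, C5 or C9, and each of these carbons bears a hydrogen in every member. As drawn, the members fall into two groups by the atom attached to C2. In the trifluoromethyl, phenyl and methyl members that atom is a carbon, and it bears three fluorines, belongs to a second ring, or bears three hydrogens. In the methoxy member it is an oxygen, which gives C2 two oxygen neighbours.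

From the structures the forecaster reasoned that the ring would accept electrons from the alkyne. It reasoned that C3 would attack C2 while negative character gathered on the ring. The forecaster argued that a group on C2 would act directly on that forming bond. The trifluoromethyl group was thought to withdraw density by induction and to lower the acceptor orbital of the ring, so the forecaster expected that this member would have the lowest barrier. A phenyl group should stabilise charge of either sign at C2, though it would give up some conjugation with the ring, and that member should come second. A methyl group would be a mild donor with no means of stabilising charge, and it should slow the reaction relative to phenyl. A methoxy group would push lone-pair density into the ring and would oppose the negative charge at C2, so the forecaster expected that this member would have the highest barrier.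

The question now turns to energy. What follows is electronic energy at ωB97M-V/def2-TZVP on geometries from B3LYP-D3(BJ)/def2-SVP in the gas phase wherever nothing else is named, with each barrier counted from the separated molecules. The blind forecast that the barriers would rise in the order the trifluoromethyl member, the phenyl member, the methyl member and the methoxy member does not hold: in rising order of the barrier in electronic energy above the separated molecules at ωB97M-V/def2-TZVP//B3LYP-D3(BJ)/def2-SVP in the gas phase: the trifluoromethyl member, 21.9 kcal/mol, and the methoxy member, 22.0 kcal/mol, and the methyl member, 22.1 kcal/mol, about the same; the phenyl member, 23.5 kcal/mol. Across the members the calculation gives a range of 1.6 kcal/mol between the lowest and the highest value of the barrier in electronic energy above the separated molecules at ωB97M-V/def2-TZVP//B3LYP-D3(BJ)/def2-SVP in the gas phase in the series. Beside it stands a range of 5.0 kcal/mol between the lowest and the highest value of the barrier in electronic energy above the separated molecules at B3LYP-D3(BJ)/def2-SVP in the gas phase in the series.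

The reaction energy is the next quantity to set beside these barriers. Across the four computed products, in rising order of the reaction energy in electronic energy between the separate, relaxed molecules of the two sides at ωB97M-V/def2-TZVP//B3LYP-D3(BJ)/def2-SVP in the gas phase: the trifluoromethyl member, -44.8 kcal/mol; the methyl member, -40.2 kcal/mol; the methoxy member, -37.8 kcal/mol; the phenyl member, -36.6 kcal/mol.

Next comes the saddle point itself, with the distances across the two forming bonds. Charges are IAO charges and bond orders are Wiberg bond orders in the IAO basis, at B3LYP-D3(BJ)/def2-SVP. In the calculation, the transition state is early in all four members. At the carbon that bears the group, in rising order of the length of C2-C3 at the transition state: the trifluoromethyl member, 1.89 Å; the methoxy member, 2.10 Å, and the methyl member, 2.10 Å, about the same; the phenyl member, 2.14 Å. At the carbon next to the carbonyl, in rising order of the length of C4-C7 at the transition state: the phenyl member, 2.30 Å, and the methoxy member, 2.32 Å, about the same; the methyl member, 2.38 Å; the trifluoromethyl member, 2.98 Å. At the transition state of the trifluoromethyl member, C4-C7 is less advanced than C2-C3.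

Then come the charges on the two carbons that C2-C3 joins. On the ring side, in rising order of the charge on C2 at the transition state: the trifluoromethyl member, 0.20 e; the phenyl member, 0.23 e; the methyl member, 0.26 e; the methoxy member, 0.43 e. On the alkyne side, in rising order of the charge on C3 at the transition state: the methoxy member, -0.29 e; the methyl member, -0.26 e; the trifluoromethyl member, -0.22 e, and the phenyl member, -0.21 e, about the same.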